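`CC[N+:9](=[CH2:7])[O-:5].C/[CH:1]=[CH:8]/C(F)(F)F`

Five atoms make up the ring in which the bonds change: C7, N9 and O5 from one partner, C1 and C8 from the other. Drawn out, the reaction is `CC[N+:9](=[CH2:7])[O-:5].C/[CH:1]=[CH:8]/C(F)(F)F>>CC[N:9]1[CH2:7][C@H:8](C(F)(F)F)[C@@H:1](C)[O:5]1`. The step drawn here, read from left to right, is a 1,3-dipolar cycloaddition of a nitrone to an alkene.

I read the left side the way I would read any scheme. The partner `[CH2:7]=[N+:9]([O-:5])CC` has an ethyl group on N9, a double bond from N9 to the methylene carbon C7, a formal plus charge on N9 and a formal minus charge on O5. The partner `C/[CH:1]=[CH:8]/C(F)(F)F` has a double bond between C1 and C8, a methyl group on C1 and a trifluoromethyl group on C8. Two bonds form, C7-C8 and O5-C1. That ties the methylene end to the carbon carrying the trifluoromethyl group, and the oxygen to the carbon carrying the methyl group. C7-N9 drops to a single bond, and C8-C1 drops to a single bond. On the right stands `CC[N:9]1[CH2:7][C@H:8](C(F)(F)F)[C@@H:1](C)[O:5]1`, where N9 and O5 stay bonded to each other inside the new ring. The calculation treats the endo arrangement, with the methyl group as the reference. I want three things from the path: how high the climb is, where the transition state sits, and how the two new bonds share the work.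

Two ground rules come first. The level is B3LYP-D3(BJ)/def2-SVP in the gas phase, the energies are given in electronic energy and a barrier is counted from the complex of the two partners, unless something else is named. By bond order is meant the Wiberg bond order in the IAO basis.

The atoms to watch are C7 with C8, and O5 with C1. Once 2% of the stretch of the path in which the bonds change lies behind, the electronic energy at B3LYP-D3(BJ)/def2-SVP in the gas phase has come to 5.2 kcal/mol above the complex of the two partners; C7-C8 measures 2.86 Å (bond order 0.04), O5-C1 measures 2.55 Å (0.06).

How high is the climb? The calculation finds a barrier that comes to 14.1 kcal/mol above the complex of the two partners, in electronic energy at B3LYP-D3(BJ)/def2-SVP in the gas phase. Beside it, the second level gives a barrier that comes to 17.1 kcal/mol above the complex of the two partners, in electronic energy at ωB97M-V/def2-TZVP//B3LYP-D3(BJ)/def2-SVP in the gas phase.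

Where does the transition state lie? 53% of the stretch of the path in which the bonds change lies before the transition state. Is that early or late? Early or late is judged here by the bond orders: on average the two forming bonds have come 38% of their way at the transition state (early under 40%, late over 60%), which makes it early; the place on the way, in per cent of the stretch, is a second measure.

Which of the two forming bonds has come further at the transition state? O5-C1 and C7-C8 are about equally far along at the transition state. Over the whole path, do C7-C8 and O5-C1 change together or one after the other? Along the path O5-C1 and C7-C8 change together. And where does each reach the middle of its change? C7-C8 reaches half of its change at 61% of the stretch of the path in which the bonds change, and O5-C1 reaches half of its change at 61% of that stretch.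

C7-C8 and O5-C1 are again the bonds to read. Once 97% of the stretch of the path in which the bonds change lies behind, the electronic energy at B3LYP-D3(BJ)/def2-SVP in the gas phase has come to 13.7 kcal/mol below the complex of the two partners; C7-C8 measures 1.66 Å (bond order 0.91), O5-C1 measures 1.57 Å (0.86). At 97% of that stretch the path is not yet at its end: the energy there lies 10.3 kcal/mol above the minimum at the product end of the path. The step as a whole has a reaction energy that comes to -24.0 kcal/mol between the minima at the two ends of the path, in electronic energy at B3LYP-D3(BJ)/def2-SVP in the gas phase.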